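I look at what sits on the reacting atoms in `CC(C)/[CH:1]=[S+:9]/[O-:6].CCO[C:8](C)=[CH2:7]>>CCO[C@@:8]1(C)[O:6][S:9][C@@H:1](C(C)C)[CH2:7]1`. C1 carries an isopropyl group and one hydrogen, and it is doubly bonded to S9. S9 carries O6, with a formal plus charge on S9 and a formal minus charge on O6. In the other molecule, C8 carries an ethoxy group and a methyl group. C7 is a bare methylene end.

The step drawn here, read from left to right, is a 1,3-dipolar cycloaddition of a sulfine (a thiocarbonyl oxide) to an alkene.

Now I settle the bonds. C1-C7 forms. O6-C8 forms. That makes two new bonds. C1-S9 drops to a single bond, and C7-C8 drops to a single bond. O6, S9, C1, C7 and C8 make up the five-membered ring of the product. At the saddle point the reacting atoms form a ring of five atoms, in the exo arrangement, with methyl as the reference group.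

I fix the structures next. The saddle point and the minima on both sides were optimised at B3LYP-D3(BJ)/def2-SVP, and each other level is a single point on those geometries. So I have three questions. How high is the barrier at the level of the geometry? What does each single point give? By how much does each one differ from the geometry's own level?

Before any number, I fix the terms: the level is B3LYP-D3(BJ)/def2-SVP in the gas phase and the energies are given in electronic energy, unless something else is named; a barrier is counted from the separated molecules. The calculation gives a 3.1 kcal/mol barrier in electronic energy above the separated molecules at B3LYP-D3(BJ)/def2-SVP in the gas phase. The first single point carries a 7.9 kcal/mol barrier in electronic energy above the separated molecules at M06-2X/6-311+G(d,p)//B3LYP-D3(BJ)/def2-SVP in the gas phase. I move on to the second single point, which carries an 11.9 kcal/mol barrier in electronic energy above the separated molecules at PBE0-D3(BJ)/def2-TZVP//B3LYP-D3(BJ)/def2-SVP in the gas phase.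

Now I turn to the two ends of the step, the separate reactants and the product. I start from a reaction energy of -48.8 kcal/mol in electronic energy between the separate, relaxed molecules of the two sides at B3LYP-D3(BJ)/def2-SVP in the gas phase. Next comes a reaction energy of -50.8 kcal/mol in electronic energy between the separate, relaxed molecules of the two sides at M06-2X/6-311+G(d,p)//B3LYP-D3(BJ)/def2-SVP in the gas phase. The last entry for this step is a reaction energy of -37.0 kcal/mol in electronic energy between the separate, relaxed molecules of the two sides at PBE0-D3(BJ)/def2-TZVP//B3LYP-D3(BJ)/def2-SVP in the gas phase.

Back to the barrier, for the differences, and I keep the same order of levels. Set against B3LYP-D3(BJ)/def2-SVP, M06-2X/6-311+G(d,p)//B3LYP-D3(BJ)/def2-SVP raises the barrier, counted from the separated molecules, by 4.9 kcal/mol, both in electronic energy in the gas phase. One single point remains. Set against B3LYP-D3(BJ)/def2-SVP, PBE0-D3(BJ)/def2-TZVP//B3LYP-D3(BJ)/def2-SVP raises the barrier, counted from the separated molecules, by 8.8 kcal/mol, both in electronic energy in the gas phase. Outside that comparison, ωB97M-V/def2-TZVP, which benchmarks usually find more accurate, gives this step a barrier of 15.0 kcal/mol and a reaction energy of -39.3 kcal/mol on the same geometries.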